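Look at what sits on the reacting atoms in this drawing: `CC(=O)[C:9]#[N+:7][O-:4].CC(C)(C)[C:8]#[CH:2]>>CC(=O)[c:9]1[n:7][o:4][c:8](C(C)(C)C)[cH:2]1`. As drawn, from left to right, this step is a 1,3-dipolar cycloaddition of a nitrile oxide to an alkyne.

Which molecule is which? The nitrile oxide is `CC(=O)[C:9]#[N+:7][O-:4]`. An acetyl group sits on C9, the carbon at one end of its triple bond to N7, with the carbonyl carbon bonded directly to C9. N7 carries a formal plus charge and O4 a formal minus charge. The alkyne is `[CH:2]#[C:8]C(C)(C)C`, and its two ends carry different things: C8 bears a tert-butyl group and C2 bears a single hydrogen.

What stands on the right of the arrow? One molecule, `CC(=O)c1cc(C(C)(C)C)on1`, built on a ring of five atoms that holds one nitrogen, one oxygen and three carbons. Its formal charges are gone.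

Which bonds are new? Two bonds form. C9-C2 forms between the carbon with the acetyl group and the carbon with the hydrogen. O4-C8 forms between the oxygen and the carbon with the tert-butyl group.

And the two triple bonds of the left side? C9-N7 and C2-C8 are drawn as ring bonds on the product side.

A reaction energy here is the product side's energy less the reactant side's, taken between the separate, relaxed molecules of the two sides; the class is one in which two molecules become one; a single level serves throughout, B3LYP-D3(BJ)/def2-SVP in the gas phase, for geometries and harmonic frequencies too; 298.15 K, every species an ideal gas at 1 atm. The correction of this step is +17.9 kcal/mol: its reaction energy is -86.6 kcal/mol in electronic energy and -68.7 kcal/mol in free energy. The entropy term alone comes to +14.5 kcal/mol: the product is one molecule where two moved and turned freely, and that motion is now vibration; beside the entropy term stands +3.4 kcal/mol of zero-point energy and thermal enthalpy. Whatever the class, over 22,021 computed steps in which two molecules become one, the largest with 28 non-hydrogen atoms, the correction has a median of +18.1 kcal/mol, and four in five lie between +16.1 kcal/mol and +19.7 kcal/mol; without a class to go by, the estimate is the electronic reaction energy plus 18.1 kcal/mol, give or take 2.0 kcal/mol. That count is mostly of cycloadditions, though, and a whole class of any kind can lie outside its margin, often at about 15 kcal/mol. Set apart as this class, 231 counted steps show a median correction of +18.6 kcal/mol, with +17.1 kcal/mol to +20.4 kcal/mol for four in five; the step told here stands inside that range. For a further step of the class: add 18.6 kcal/mol to its electronic reaction energy to obtain the one in free energy; margin 1.8 kcal/mol (how far that range reaches from its median); it is the correction's spread that the margin measures: how accurate the reaction energy is at this level is another matter. This step by the coarser rule: -68.5 kcal/mol, against -68.7 kcal/mol from the calculation, a gap of 0.2 kcal/mol, inside that rule's margin of 2.0 kcal/mol. The class's rule yields -86.6 kcal/mol plus 18.6 kcal/mol, that is -68.0 kcal/mol, and leaves 0.7 kcal/mol to the computed -68.7 kcal/mol: inside the class's margin of 1.8 kcal/mol; the nearer estimate is the coarser one.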